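The reactant, `CCC[C:5](=[CH2:8])[CH2:2][B-:7](F)(F)[N+:9](C)=[CH2:4]`, carries two fluorines on B7, a methyl group on N9 and a propyl group on C5, and its drawing places a formal negative charge on B7 and a formal positive charge on N9; the product is `CCC[C:5]([CH2:8][CH2:4][N:9](C)[B:7](F)F)=[CH2:2]`. The step drawn here, read from left to right, is a transfer of the allyl group from boron to the imine carbon within the adduct of an allylborane with an imine, over a ring of six, giving an aminoborane. On the reactant side, C2 is the methylene carbon bonded to boron, and it is joined through a single bond to C5. C8 is a terminal methylene carbon, held to C5 by a carbon-carbon double bond, and C4 is a methylene carbon, held to N9 by a carbon-nitrogen double bond. The new bond on the product side is C8-C4, which joins these two methylene carbons and gives a two-carbon link between C5 and N9. The bond that is gone is C2-B7, and C2 has no bond to boron on the product side. C5-C2 rises to a double bond, which makes C2 the terminal methylene carbon of the product. C8-C5 drops to a single bond. N9-C4 also drops to a single bond. On the product side neither B7 nor N9 carries a formal charge. Everything here is at B3LYP-D3(BJ)/def2-SVP in the gas phase, the geometries and harmonic frequencies too; in this class one molecule becomes another; both reaction energies are taken between the reactant and the product, each at its lowest located minimum, the reactant side's energy being taken off the product side's; each species counts as an ideal gas at 1 atm, 298.15 K; what is called the entropy term is minus the temperature times the change of entropy: plus where entropy is lost, minus where it is gained. This step's reaction energy: -24.3 kcal/mol in electronic energy, -22.5 kcal/mol in free energy; the correction is +1.8 kcal/mol. For the 17,607 computed steps of whatever class in which one molecule becomes another, the largest with 26 non-hydrogen atoms, the corrections centre on a median of +0.1 kcal/mol, with four in five between -1.6 kcal/mol and +3.1 kcal/mol; for a step whose class is not counted, that gives the rule by the count of molecules: the electronic reaction energy as it stands, margin 3.0 kcal/mol. The 192 steps counted for this class have their median correction at +1.5 kcal/mol, and four in five of the corrections lie between +0.5 kcal/mol and +2.6 kcal/mol; this step lies inside that range. The class's own rule puts the reaction energy in free energy of a further step of the class at its electronic reaction energy plus 1.5 kcal/mol, margin 1.1 kcal/mol, that range's farthest reach from its median, which covers at least four in five of the counted steps; a margin here is on the correction alone, not on the reaction energy's own accuracy; the class's margin, 1.1 kcal/mol, is more than half of its median correction's 1.5 kcal/mol: the class's rule tells the sign of the correction rather than its size. This step by the count of molecules: -24.3 kcal/mol unchanged, against -22.5 kcal/mol from the calculation, a gap of 1.8 kcal/mol, inside the count's margin of 3.0 kcal/mol. By the class's rule the estimate is -24.3 kcal/mol plus 1.5 kcal/mol, or -22.8 kcal/mol: a gap of 0.3 kcal/mol to the computed -22.5 kcal/mol, inside that rule's margin of 1.1 kcal/mol; the nearer estimate is the class's.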